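I start with the first reaction, `[H]/[N:5]=[C:1](/N)[C:4](N)=[C:11](C)C>>C[C:11]1(C)[C:4]2(N)[NH:5][C:1]21N`, and set the second reaction beside it, `[H]/N=[CH:2]\[C:8](N)=[CH:6]/C>>[H]/N=[C:2]1\[CH:8](N)[CH:6]1C`.

Now the top drawing, slowly. One molecule goes in. Its backbone is a chain of four heavy atoms: N5, C1, C4, C11. N5 carries one hydrogen and is double-bonded to C1. C1 also bears an amino group, so that end of the molecule is an amidine unit. C4 bears a second amino group and is double-bonded to C11. C11 carries two methyl groups and no hydrogen. I count two double bonds, joined by one carbon-carbon single bond. I count the bonds to hydrogen too: eleven, with one on N5, four on the two amino groups, six on the two methyl groups.

Which bonds change? I read the right side against the left. C1-C11 forms. That bond joins an end atom of the chain to the inner carbon two atoms along. C4-N5 forms as well, and it does the same from the other end. Each end atom reaches across to the inner carbon it was not bonded to. C4-C11 drops to a single bond. C1-N5 drops to a single bond. So two bonds form and none breaks. At the transition state the reacting atoms form a ring of four atoms.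

What is there now that was not there at the start? Two rings of three atoms. One holds C1, C4 and C11. The other holds C1, C4 and N5. They share the carbon-carbon bond that was the middle of the chain. I check the valences. C4 now has four bonds: to C1, C11, N5 and its amino nitrogen. C1 has four as well: to C4, C11, N5 and its amino nitrogen. C11 has C1, C4 and its two methyl groups. N5 keeps its hydrogen. Both amino groups stay on their carbons. Every bond drawn in the product is a single bond.

The level is ωB97M-V/def2-TZVP on geometries from B3LYP-D3(BJ)/def2-SVP in the gas phase throughout; each barrier is counted from the minimum at the reactant end of the path.

A frequency calculation at B3LYP-D3(BJ)/def2-SVP gives the zero-point and thermal terms; the temperature is 298.15 K.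

The barrier of the first reaction, kind by kind, in kcal/mol: 86.1 (electronic energy), 83.5 (with zero-point energy), 83.5 (enthalpy), 83.9 (free energy, harmonic, 1 atm), 83.7 (free energy, low modes after Grimme, 1 M).

The second drawing has a chain of its own. What goes in? Again one molecule, and again four heavy atoms in a row: a nitrogen, then C2, C8 and C6. The nitrogen carries one hydrogen and is double-bonded to C2. C2 carries H2. C8 bears an amino group and is double-bonded to C6. C6 carries one hydrogen and one methyl group. I count eight bonds to hydrogen here: one on the nitrogen, H2 on C2, two on the amino group, one on C6, three on the methyl group.

Now the right side. H2 has left C2 and stands on C8. C2-H2 breaks. C8-H2 forms. C2-C6 forms, and that closes a ring of three carbons: C2, C8 and C6. C8-C6 drops to a single bond. So two bonds form and one breaks. At the transition state of this reaction, too, the reacting atoms form a ring of four atoms.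

I check the valences again. C2 has C8, C6 and its double bond to nitrogen. C8 has C2, C6, the amino group and the former H2. C6 has C2, C8, its hydrogen and its methyl group. The double bond to nitrogen stands outside the new ring, on C2. The second product keeps that one double bond and holds one ring of three atoms.

The barrier of the second reaction, kind by kind, in kcal/mol: 90.9 (electronic energy), 87.0 (with zero-point energy), 86.8 (enthalpy), 87.3 (free energy, harmonic, 1 atm), 87.3 (free energy, low modes after Grimme, 1 M).

Each drawing has one molecule left of its arrow and one molecule right of it.

From 1 atm to 1 M neither free-energy barrier moves: in each reaction one species becomes one saddle point.

What is left of the last step once the standard state is set aside, about -0.2 in the first reaction and about -0.1 kcal/mol in the second, is the low modes' treatment after Grimme.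

Back to the drawings, side by side. Both reactants share one kind of chain: a double bond to nitrogen, a carbon-carbon single bond, a carbon-carbon double bond. In both, an amino group sits on the inner carbon of the carbon-carbon double bond. In both, the nitrogen of the chain carries one hydrogen.

Then the drawings part. The first reactant has eight heavy atoms, the second six. The first reactant has a second amino group on the carbon of the double bond to nitrogen, and the second reactant has a hydrogen in that place. The end carbon of the first chain has two methyl groups, and the end carbon of the second has one methyl group and one hydrogen. The nitrogen of the first chain ends up in a ring. The nitrogen of the second chain stays outside its ring. The first product has two rings and the second has one. The first product has lost both double bonds and the second keeps one. In the first reaction every bond to hydrogen stays where it was drawn. In the second reaction one hydrogen changes carbon.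

Setting the changing bonds of the two drawings next to each other, one or more of the bonds that form or break in the second reaction end at a hydrogen atom, in the first reaction none does; both start from one molecule and end as one; the two are paired because their electronic barriers lie within 5.0 kcal/mol, their heavy atoms within three, they share no molecule and are not of one class.

The second reaction's barrier is the higher in both: by 4.8 kcal/mol in electronic energy and by 3.6 kcal/mol in free energy (low modes after Grimme, 1 M), a gap narrower by 1.2 kcal/mol.

Zero-point energy gives +1.3, the step to enthalpy +0.2, the step to free energy -0.1 and the last step -0.2 kcal/mol to the first reaction's barrier less the second's: in sum +1.2 kcal/mol, from -4.8 kcal/mol in electronic energy to -3.6 kcal/mol in free energy (low modes after Grimme, 1 M); a plus raises the first reaction's barrier against the second's.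

The largest of the four parts is that of zero-point energy; among pairs of this kind (a hydrogen at the changing bonds in one reaction alone; both from one molecule to one) drawn as this one is, computed alike, in which one step leads at all, it is that step in 74 of every 100.

Adding zero-point energy moves the second reaction's barrier by -3.9 and the first reaction's by -2.6 kcal/mol: the second reaction's step is the lower by 1.3 kcal/mol.

C2-H2 sits in the second reaction on the carbon of the double bond to nitrogen, right next to C8, the atom that receives H2.

In the calculation, the first reaction has eleven modes above 2,500 cm-1 in the reactant and eleven at the saddle point; the second has eight and seven; in both the first count equals the number of bonds to hydrogen atoms; C2-H2, the one bond to hydrogen that breaks in the second reaction, stands beside one such mode that is missing at its saddle point; the first reaction has no bond to hydrogen that breaks and keeps every such mode.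

Taking the bonds to hydrogen on one side and everything else on the other, of the two zero-point steps the modes above 2,500 cm-1 give -0.4 in the first reaction and -4.5 kcal/mol in the second, 4.1 kcal/mol apart, the lower in the second reaction; all other modes together give -2.2 in the first and +0.6 kcal/mol in the second.

My pair has its one moving hydrogen in the second reaction: in this pair, as in 79 of 100 of its kind, the lower zero-point step is that of the reaction with a hydrogen among the atoms whose bonds form or break; here every pair of the kind is counted, whichever step leads, and only the two zero-point steps are compared.

The modes above 2,500 cm-1 are the stretches of the bonds to hydrogen; in the second reaction the hydrogen whose bond breaks has no such stretch at the saddle point, and that stretch's zero-point energy comes off the barrier; the modes above 2,500 cm-1 put 4.1 kcal/mol between the two zero-point steps, and all other modes together take back 2.8 kcal/mol of it.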